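`COC(=O)[C:4](S(C)(=O)=O)=[N+:6]=[N-:3].FC[C:2]#[CH:9]>>COC(=O)[C@@:4]1(S(C)(=O)=O)[N:6]=[N:3][CH:9]=[C:2]1CF`

`COC(=O)[C:4](S(C)(=O)=O)=[N+:6]=[N-:3].FC(F)(F)C[C:2]#[CH:9]>>COC(=O)[C@:4]1(S(C)(=O)=O)[N:6]=[N:3][CH:9]=[C:2]1CC(F)(F)F`

Each of the two reactions drawn here, read from left to right, is a 1,3-dipolar cycloaddition of a diazo compound to an alkyne.

Same in the fluoro member and the trifluoromethyl member: the diazo compound. Its diazo carbon C4 carries a methyl ester group and a methylsulfonyl group, and the chain runs from C4 through N6 to the terminal nitrogen N3. The partner in each case is a terminal alkyne: C9 is the alkyne carbon with the hydrogen, and C2 is the internal alkyne carbon, which carries a methylene group.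

The bond changes are shared by both reactions. Two bonds form, C4-C2 and N3-C9, and they tie the two ends of the diazo chain to the two alkyne carbons. No bond breaks as drawn. C4-N6 drops to a single bond, and C2-C9 drops to a double bond.

The one changed group hangs on the methylene carbon. In the fluoro member that carbon carries a fluorine atom; in the trifluoromethyl member it carries a trifluoromethyl group. The methylene carbon is bonded to C2, an atom that gains a bond, so the changed group stands one atom away from C2 and is itself outside the ring being made.

Each product is a ring of five atoms: C4, N6, N3, C9 and C2. It holds a nitrogen-nitrogen double bond and a carbon-carbon double bond. C4 is a ring carbon bearing the ester and methylsulfonyl groups, and C2 bears the side chain with the changed group.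

The energies at both levels rest on the geometries optimised at B3LYP-D3(BJ)/def2-SVP; either member's barrier starts from the separated molecules; which barrier is the lower is said only for gaps over 1.0 kcal/mol; the kind of energy and the medium stay the same throughout: electronic energy, in the gas phase.

The barriers at B3LYP/def2-SVP are 20.3 kcal/mol for the fluoro member and 21.9 kcal/mol for the trifluoromethyl member: the fluoro member has the lower one, by 1.6 kcal/mol.

The fluoro member comes to a barrier of 10.7 kcal/mol at B3LYP-D3(BJ)/def2-SVP, the trifluoromethyl member to one of 11.1 kcal/mol; with 0.4 kcal/mol between the two, the barriers are too close to call.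

Between B3LYP/def2-SVP and B3LYP-D3(BJ)/def2-SVP the two barriers move by -9.6 kcal/mol (the fluoro member) and -10.8 kcal/mol (the trifluoromethyl member): the gap (the trifluoromethyl member's barrier less the fluoro member's) goes from +1.6 kcal/mol to +0.4 kcal/mol and so moves by 1.2 kcal/mol.

Taking the counted pairs of the class together, 327 pairs of 313 reactions, a single barrier moves by a median of 6.9 kcal/mol, the gap of a pair by a median of 0.7 kcal/mol, signs left aside; eight of ten gaps keep within 1.8 kcal/mol; of the 238 pairs whose gap is called at B3LYP/def2-SVP, the order is kept at B3LYP-D3(BJ)/def2-SVP by 184, turned round by 11 and too close to call for 43; this pair is one of those counted.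

For a further pair of this class, the gap at B3LYP/def2-SVP carries over to B3LYP-D3(BJ)/def2-SVP as it is, within 1.8 kcal/mol in eight cases of ten; the barriers themselves move at least twice as far: 6.9 kcal/mol in the median against 0.7 kcal/mol; these numbers leave aside how near either level comes to the truth.

This pair's gap moves by 1.2 kcal/mol, within the 1.8 kcal/mol that eight of ten keep; the order of the two is called at B3LYP/def2-SVP and too close to call at B3LYP-D3(BJ)/def2-SVP.

How often such an estimate holds was counted on some computed cases of the class; for further cases it may hold less often.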